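In the azide `[N-:3]=[N+:6]=[N:7]c1cccc(F)c1`, N7 carries the aryl ring with its meta fluorine and N3 is the unsubstituted terminal nitrogen. In `[CH2:2]=[C:1](C)OCC`, C1 carries an ethoxy group and a methyl group, while C2 is a bare methylene end. The reaction as drawn is `Fc1cccc([N:7]=[N+:6]=[N-:3])c1.CCO[C:1](C)=[CH2:2]>>CCO[C@@:1]1(C)[N:7](c2cccc(F)c2)[N:6]=[N:3][CH2:2]1`. The step drawn here, read from left to right, is a 1,3-dipolar cycloaddition of an azide to an alkene. Two bonds form, N7-C1 and N3-C2, and the product holds a five-membered ring. C1-C2 drops to a single bond, and N7-N6 drops to a single bond.

The forecaster reasoned that the ethoxy oxygen pushes electron density onto C2, and that N3 is the electrophilic end of the azide. It reasoned that pairing N3 with C2 and N7 with C1 suits the charges. The meta fluorine should help the barrier, and the methyl group on C1 should counter that help. The forecaster expected this pairing to reduce the barrier of an azide addition. The forecaster reasoned that two pi bonds are exchanged for two sigma bonds and a ring, so the step should clearly release energy. It expected the ring and the lost azide bonding to temper that release.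

The level is ωB97M-V/def2-TZVP//B3LYP-D3(BJ)/def2-SVP in the gas phase, the energies are given in electronic energy and a barrier is counted from the separated molecules, unless something else is named. The calculation arrives at a barrier of 18.8 kcal/mol above the separated molecules, in electronic energy at ωB97M-V/def2-TZVP//B3LYP-D3(BJ)/def2-SVP in the gas phase. The blind forecast of 21.0 kcal/mol for the barrier in electronic energy above the separated molecules at ωB97M-V/def2-TZVP//B3LYP-D3(BJ)/def2-SVP in the gas phase lies 2.2 kcal/mol over the calculated value.

The separated molecules are one possible zero of the count. Starting from the reactant end of the path, the calculation finds a barrier of 23.3 kcal/mol above the complex of the two partners, in electronic energy at ωB97M-V/def2-TZVP//B3LYP-D3(BJ)/def2-SVP in the gas phase.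

The level of theory is the next variable, and on the geometries optimised at B3LYP-D3(BJ)/def2-SVP, the saddle point's and those of the minima on both sides, the barrier in electronic energy above the separated molecules in the gas phase comes to 11.3 kcal/mol at B3LYP-D3(BJ)/def2-SVP, 15.7 kcal/mol at B3LYP-D3(BJ)/def2-TZVP, 11.6 kcal/mol at PBE0-D3(BJ)/def2-SVP, 16.8 kcal/mol at ωB97X-D/6-311+G(d,p) and 18.8 kcal/mol at ωB97M-V/def2-TZVP. Taking the level of the geometry as reference, in electronic energy in the gas phase, the change from B3LYP-D3(BJ)/def2-SVP to B3LYP-D3(BJ)/def2-TZVP//B3LYP-D3(BJ)/def2-SVP raises the barrier, counted from the separated molecules, by 4.4 kcal/mol. A second comparison adds that in electronic energy in the gas phase, the change from B3LYP-D3(BJ)/def2-SVP to PBE0-D3(BJ)/def2-SVP//B3LYP-D3(BJ)/def2-SVP moves the barrier, counted from the separated molecules, by 0.3 kcal/mol: the two values count as about the same. A third comparison adds that in electronic energy in the gas phase, the change from B3LYP-D3(BJ)/def2-SVP to ωB97X-D/6-311+G(d,p)//B3LYP-D3(BJ)/def2-SVP raises the barrier, counted from the separated molecules, by 5.5 kcal/mol.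

The step leads to the triazoline ring of `CCO[C@]1(C)CN=NN1c1cccc(F)c1`. The path ends in a -26.2 kcal/mol reaction energy between the minima at the two ends of the path, in electronic energy at ωB97M-V/def2-TZVP//B3LYP-D3(BJ)/def2-SVP in the gas phase. It also shows a -20.9 kcal/mol reaction energy between the minima at the two ends of the path, in electronic energy at B3LYP-D3(BJ)/def2-SVP in the gas phase. The step likewise has a -30.8 kcal/mol reaction energy between the separate, relaxed molecules of the two sides, in electronic energy at ωB97M-V/def2-TZVP//B3LYP-D3(BJ)/def2-SVP in the gas phase. The blind forecast of -30.0 kcal/mol for the reaction energy in electronic energy between the separate, relaxed molecules of the two sides at ωB97M-V/def2-TZVP//B3LYP-D3(BJ)/def2-SVP in the gas phase lies 0.8 kcal/mol over the calculated value and counts as a hit.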